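Reaction as drawn: `[C-:9]#[O+:8].N[C:1](=[NH:4])[NH2:2]>>[H]/[N:2]=[C:1](/N)[NH:4][CH:9]=[O:8]`. Left side: C1 carries three nitrogens, namely N2, which holds H2 and one further hydrogen; N4, double-bonded to C1 and holding one hydrogen; and an amino group with no label. The other molecule is carbon monoxide, with the formal negative charge on C9 and the formal positive charge on O8, the two joined by a triple bond. Right side: C9 holds N4, the former H2 and O8, and the amino group still sits on C1. Two bonds form, C9-H2 and N4-C9, and N2-H2 breaks. C1-N2 rises to a double bond and N4-C1 drops to a single bond, while C9-O8 is drawn triple on the left and double on the right. So H2 passes from N2 to C9, and the carbon of carbon monoxide is now attached to N4.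

At the saddle point, five of the six named atoms form a ring, and a bond that changes lies outside it. That saddle point and the minima on both sides were optimised at B3LYP-D3(BJ)/def2-SVP; the other levels here are single points on those geometries. Still open for me: what does each of the other levels do to the barrier, and how high is the barrier at each one? The level is B3LYP-D3(BJ)/def2-SVP in the gas phase and the energies are given in electronic energy, unless something else is named; a barrier is counted from the separated molecules.

Take the single points in turn. Going from B3LYP-D3(BJ)/def2-SVP to M06-2X/def2-TZVP//B3LYP-D3(BJ)/def2-SVP, in electronic energy in the gas phase, raises the barrier, counted from the separated molecules, by 8.7 kcal/mol. Then the second single point: going from B3LYP-D3(BJ)/def2-SVP to ωB97M-V/def2-TZVP//B3LYP-D3(BJ)/def2-SVP, in electronic energy in the gas phase, raises the barrier, counted from the separated molecules, by 8.6 kcal/mol.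

For the heights themselves, the barrier in electronic energy above the separated molecules in the gas phase, always with the saddle point and the minima on both sides as optimised at B3LYP-D3(BJ)/def2-SVP, comes to 43.6 kcal/mol at B3LYP-D3(BJ)/def2-SVP, 52.4 kcal/mol at M06-2X/def2-TZVP and 52.2 kcal/mol at ωB97M-V/def2-TZVP.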